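Let us look at what is drawn on the board: `C[C:7](c1ccccc1)=[N+:4]=[N-:8].c1coc([C:9]#[CH:1])n1>>C[C@:7]1(c2ccccc2)[N:4]=[N:8][CH:1]=[C:9]1c1ncco1`. Here C7, the carbon of the diazo group, carries a methyl group and a phenyl group, and the oxazole ring sits on C9, the inner carbon of the alkyne `[CH:1]#[C:9]c1ncco1`. C1, the terminal alkyne carbon, carries only its hydrogen. Two bonds form, C7-C9 and N8-C1, and a ring of five atoms closes in the product `C[C@:7]1(c2ccccc2)[N:4]=[N:8][CH:1]=[C:9]1c1ncco1`. C7-N4 drops to a single bond, and C9-C1 is drawn triple on the left and double on the right.

Now we make our one change. In the second member the diazo partner is `COC(=O)[C:7](C)=[N+:4]=[N-:8]`: the methyl group stays on C7, and a methoxycarbonyl group takes the place of the phenyl group. The alkyne stays as it is. The change sits directly on C7, an atom that gains a bond.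

The forecaster reasoned that the barrier would follow the nucleophilicity of C7. It reasoned that the ester group would draw negative character from C7 into its carbonyl and stabilise the diazo compound. A phenyl group was thought to be a much weaker acceptor that would leave C7 far more nucleophilic. The forecaster concluded that the phenyl member would have a noticeably lower barrier than the ester member.

What follows is electronic energy at ωB97M-V/def2-TZVP on geometries from B3LYP-D3(BJ)/def2-SVP in the gas phase, with each barrier counted from the separated molecules, wherever nothing else is named. On the order of the two members, the blind forecast that the phenyl member would have the lower barrier holds: the barrier in electronic energy above the separated molecules at ωB97M-V/def2-TZVP//B3LYP-D3(BJ)/def2-SVP in the gas phase for the phenyl member, 10.1 kcal/mol, is lower than that for the methoxycarbonyl member, 14.9 kcal/mol. The size of the separation: the blind forecast of 3.5 kcal/mol for the gap by which the phenyl member would lie below the other, both barriers taken in electronic energy above the separated molecules at ωB97M-V/def2-TZVP//B3LYP-D3(BJ)/def2-SVP in the gas phase, came out 1.3 kcal/mol too small, which counts as a hit. Stated from one member to the other, the barrier in electronic energy above the separated molecules at ωB97M-V/def2-TZVP//B3LYP-D3(BJ)/def2-SVP in the gas phase of the methoxycarbonyl member lies 4.8 kcal/mol above that of the phenyl member.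

Now we walk over to the two transition states. The reacting atoms form a ring of five atoms in both, and in the methoxycarbonyl member the carbonyl group on C7 stands s-trans. Bond orders are Wiberg bond orders in the IAO basis, at B3LYP-D3(BJ)/def2-SVP. The transition state is early in both members.

Let us take C7-C9, the bond on the atom that carries the change. The two members are about the same in the mean share of their change in bond order that the two forming bonds have made and the share of its change in bond order that C7-C9 has made, all at the transition state. Then we cross the ring to N8-C1. N8-C1 has covered 26% of the way to its product bond order at the transition state of the phenyl member, and N8-C1 has covered 31% of the way to its product bond order at the transition state of the methoxycarbonyl member. We set the two bonds of the phenyl member side by side: at the transition state of the phenyl member, N8-C1 and C7-C9 are about equally far along.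

How evenly do C7-C9 and N8-C1 change? The synchronicity at the transition state of the methoxycarbonyl member, 0.91, is smaller than that at the transition state of the phenyl member, 0.98.

Where does the step end, once the ring stands closed? The reaction energy in electronic energy between the separate, relaxed molecules of the two sides at ωB97M-V/def2-TZVP//B3LYP-D3(BJ)/def2-SVP in the gas phase for the methoxycarbonyl member, -54.8 kcal/mol, is higher than that for the phenyl member, -58.3 kcal/mol.

Last, we return to the two barriers: the barrier in electronic energy above the separated molecules at B3LYP-D3(BJ)/def2-SVP in the gas phase for the methoxycarbonyl member, 10.5 kcal/mol, is higher than that for the phenyl member, 6.3 kcal/mol.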